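`Fc1cccc([C:1]#[N+:5][O-:8])c1.CC/[CH:3]=[CH:9]/C=O`

Two bonds have to be made in this step: C1-C9 forms between the carbon of the nitrile oxide unit and the alkene carbon that bears the aldehyde group, and O8-C3 forms between the terminal oxygen and the alkene carbon that bears the ethyl group. No bond is marked as breaking. As drawn, the C1-N5 triple bond drops to a double bond and the C9-C3 double bond drops to a single bond. The reactants are `Fc1cccc([C:1]#[N+:5][O-:8])c1` and `CC/[CH:3]=[CH:9]/C=O`, and the product is `CC[C@@H:3]1[O:8][N:5]=[C:1](c2cccc(F)c2)[C@H:9]1C=O`, a heterocycle in which C1, N5, O8, C3 and C9 make up the ring, with the fluorophenyl group on C1. At the saddle point the reacting atoms form a ring of five atoms, and the calculation describes the aldehyde carbonyl group as s-trans to the reacting C9-C3 double bond.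

The saddle point and the minima on both sides were optimised at B3LYP-D3(BJ)/def2-SVP in the gas phase; each of the other levels discussed below is a single point on those structures. What this case leaves open is put as questions. How high is the barrier at the level of the geometries? What does each of the other three levels give for it? How far does each of them stand from the geometry's own level?

A convention is needed at this point: barriers are counted from the separated molecules; unless something else is named they are given in electronic energy, in the gas phase, at B3LYP-D3(BJ)/def2-SVP. For the approach of the two molecules, the barrier in electronic energy above the separated molecules in the gas phase, always with the saddle point and the minima on both sides as optimised at B3LYP-D3(BJ)/def2-SVP, comes to 5.7 kcal/mol at B3LYP-D3(BJ)/def2-SVP, 14.0 kcal/mol at B3LYP/def2-SVP, 9.0 kcal/mol at M06-2X/6-31G(d) and 11.4 kcal/mol at ωB97X-D/6-311+G(d,p).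

The reaction energies belong in a paragraph of their own. The level of the geometries yields a reaction energy of -40.1 kcal/mol in electronic energy between the separate, relaxed molecules of the two sides at B3LYP-D3(BJ)/def2-SVP in the gas phase. The corresponding single point returns a reaction energy of -32.1 kcal/mol in electronic energy between the separate, relaxed molecules of the two sides at B3LYP/def2-SVP//B3LYP-D3(BJ)/def2-SVP in the gas phase. Next comes a reaction energy of -50.3 kcal/mol in electronic energy between the separate, relaxed molecules of the two sides at M06-2X/6-31G(d)//B3LYP-D3(BJ)/def2-SVP in the gas phase. The fourth value is a reaction energy of -43.6 kcal/mol in electronic energy between the separate, relaxed molecules of the two sides at ωB97X-D/6-311+G(d,p)//B3LYP-D3(BJ)/def2-SVP in the gas phase.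

The shifts of the barrier are taken in the same order of levels. Set against B3LYP-D3(BJ)/def2-SVP, B3LYP/def2-SVP//B3LYP-D3(BJ)/def2-SVP raises the barrier, counted from the separated molecules, by 8.2 kcal/mol, both in electronic energy in the gas phase. Set against B3LYP-D3(BJ)/def2-SVP, M06-2X/6-31G(d)//B3LYP-D3(BJ)/def2-SVP raises the barrier, counted from the separated molecules, by 3.3 kcal/mol, both in electronic energy in the gas phase. Set against B3LYP-D3(BJ)/def2-SVP, ωB97X-D/6-311+G(d,p)//B3LYP-D3(BJ)/def2-SVP raises the barrier, counted from the separated molecules, by 5.7 kcal/mol, both in electronic energy in the gas phase.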